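Let us start with what is on the board: `C[C@@:7]1(C(F)F)[CH:4]=[CH:5][O:3]1` and `C[C@:7]1(CC#N)[CH:4]=[CH:5][O:3]1`. Each is a four-membered ring of O3, C7, C4 and C5, with a double bond between C4 and C5. C7 carries a methyl group and the group we vary: difluoromethyl in one member, cyanomethyl in the other. The whole step, for the first of them, is `C[C@@:7]1(C(F)F)[CH:4]=[CH:5][O:3]1>>C/[C:7](C(F)F)=[CH:4]/[CH:5]=[O:3]`. Reading across the arrow, O3-C7 breaks, C5-O3 rises to a double bond, C4-C7 rises to a double bond, and C5-C4 drops to a single bond. The varied group sits directly on C7, an atom that gives up its bond to O3. Nothing else differs between the two reactants.

What might that one change do? The forecaster reasoned that C7 would take on some positive character as the oxygen leaves. Groups that pull electrons from C7 should then slow the opening, and the effect should scale with how close the pulling atoms sit. The forecaster reasoned that the difluoromethyl group would pull strongly, with its two fluorines close to C7. The forecaster thought that these fluorines would also reinforce O3-C7 and make it harder to stretch. It judged that the cyano group would pull more weakly across its methylene. It expected the cyanomethyl member to have the lower barrier. It guessed a definite gap by which the cyanomethyl member would lie below the other.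

Barriers are counted from the reactant at its lowest located minimum; unless something else is named they are given in electronic energy, in the gas phase, at ωB97M-V/def2-TZVP//B3LYP-D3(BJ)/def2-SVP. Now the ordering of the two barriers: the blind forecast that the cyanomethyl member would have the lower barrier does not hold: the barrier in electronic energy above the reactant at its lowest located minimum at ωB97M-V/def2-TZVP//B3LYP-D3(BJ)/def2-SVP in the gas phase for the difluoromethyl member, 27.7 kcal/mol, is lower than that for the cyanomethyl member, 29.1 kcal/mol. In the calculation, the barrier in electronic energy above the reactant at its lowest located minimum at ωB97M-V/def2-TZVP//B3LYP-D3(BJ)/def2-SVP in the gas phase of the cyanomethyl member lies 1.4 kcal/mol above that of the difluoromethyl member. On the size of the gap, the blind forecast of 2.0 kcal/mol for the gap by which the cyanomethyl member would lie below the other, both barriers taken in electronic energy above the reactant at its lowest located minimum at ωB97M-V/def2-TZVP//B3LYP-D3(BJ)/def2-SVP in the gas phase, came out 3.4 kcal/mol too large.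

Now we go to the two saddle points, with one convention on the board: by bond order is meant the Wiberg bond order in the IAO basis, at B3LYP-D3(BJ)/def2-SVP. The group we changed stands on C7, and the bond to ask about is the one that breaks there. O3-C7 at the transition state of the difluoromethyl member, 2.02 Å, and that bond at the transition state of the cyanomethyl member, 2.04 Å, are about the same. Where on the path do the two saddle points stand? The transition state is central in both members.

Then the far end of the step, the open chain with its aldehyde end. The reaction energy in electronic energy between the separate, relaxed molecules of the two sides at ωB97M-V/def2-TZVP//B3LYP-D3(BJ)/def2-SVP in the gas phase for the difluoromethyl member, -19.4 kcal/mol, is higher than that for the cyanomethyl member, -20.7 kcal/mol.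

We close with a second pair of barriers: the calculation has a 24.8 kcal/mol barrier in electronic energy above the reactant at its lowest located minimum at B3LYP-D3(BJ)/def2-SVP in the gas phase for the difluoromethyl member, beside a 25.8 kcal/mol barrier in electronic energy above the reactant at its lowest located minimum at B3LYP-D3(BJ)/def2-SVP in the gas phase for the cyanomethyl member.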